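`Clc1ccc([N:3]=[N+:1]=[N-:5])cc1.COC(=O)[CH:2]=[CH2:4]`

Notes on the chlorophenyl azide plus methyl acrylate step. Reading the groups off the drawing: the azide chain runs N3, N1, N5. N3 carries the aromatic ring, with chlorine opposite N3 on that ring; N1 in the middle has the formal plus charge; N5 at the open end has the formal minus charge and no substituent. On the other molecule, C2 carries the methyl ester group and one hydrogen, and C4 is the methylene end, with two hydrogens.

The step as drawn: `Clc1ccc([N:3]=[N+:1]=[N-:5])cc1.COC(=O)[CH:2]=[CH2:4]>>COC(=O)[C@H:2]1[N:5]=[N:1][N:3](c2ccc(Cl)cc2)[CH2:4]1`

As drawn, from left to right, this step is a 1,3-dipolar cycloaddition of an azide to an alkene.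

Two bonds form: N3-C4 and N5-C2. N3-N1 drops to a single bond, and C4-C2 drops to a single bond. N5-N1 is drawn double on the product side. The ring in the product has five members. Going round it from the ester carbon: C2, N5, N1, N3, C4, and back to C2. The ester group stays outside the ring on C2, and the aromatic ring stays outside on N3. The chlorine and the ester group take no part in the drawn bond changes.

Now the path. The path runs in one stage. Unless something else is named, an energy here is an electronic energy at B3LYP-D3(BJ)/def2-SVP in the gas phase and a barrier is counted from the complex of the two partners. By bond order is meant the Wiberg bond order in the IAO basis.

The two distances to watch are N3-C4 and N5-C2. In the calculation, once 3% of the stretch of the path in which the bonds change lies behind, the electronic energy at B3LYP-D3(BJ)/def2-SVP in the gas phase has come to 9.5 kcal/mol above the complex of the two partners; N3-C4 measures 2.49 Å (bond order 0.07), N5-C2 measures 2.72 Å (0.04).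

Where does the transition state lie? The transition state lies at 47% of the stretch of the path in which the bonds change. How far have the bond changes come there? Judged by how far the bond changes have come at the transition state, 36% on average (under 40% early, over 60% late), the transition state is early; the per cent of the stretch says where it lies on the way, which is another measure.

At the transition state the reacting atoms form a ring of five atoms, and the ester's carbonyl group is s-cis: its oxygen stands on the same side of its bond to C2 as the double bond C4-C2. Back to N3-C4 and N5-C2 at that spot. In the optimised structure, once 47% of the stretch of the path in which the bonds change lies behind, the electronic energy at B3LYP-D3(BJ)/def2-SVP in the gas phase has come to 18.6 kcal/mol above the complex of the two partners; N3-C4 measures 2.06 Å (bond order 0.38), N5-C2 measures 2.21 Å (0.32).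

The path goes on beyond the point at 47% of that stretch: the energy there is still 36.6 kcal/mol above the minimum at the product end of the path. The step has a reaction energy that comes to -18.0 kcal/mol in electronic energy between the minima at the two ends of the path at B3LYP-D3(BJ)/def2-SVP in the gas phase.

How high is the barrier? The calculation gives a barrier that comes to 18.6 kcal/mol in electronic energy above the complex of the two partners at B3LYP-D3(BJ)/def2-SVP in the gas phase. Beside it stands a barrier that comes to 21.8 kcal/mol in electronic energy above the complex of the two partners at ωB97M-V/def2-TZVP//B3LYP-D3(BJ)/def2-SVP in the gas phase.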